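`Clc1cccc(N2[CH2:5][CH:2]=[CH:6][CH2:7]2)c1`

A: A chlorophenyl group sits on the ring nitrogen, and that nitrogen is flanked by C5 and C7. Each of these two carbons carries two hydrogens, H5 on C5 and H7 on C7 among them. The other two ring atoms, C2 and C6, share the double bond. As drawn, the step is `Clc1cccc(N2[CH2:5][CH:2]=[CH:6][CH2:7]2)c1>>Clc1cccc(-n2[cH:5][cH:2][cH:6][cH:7]2)c1.[H][H]`.

B: Which bonds change?

A: H5-C5 and C7-H7 break, and H5-H7 forms. In the ring, C5-C2 and C6-C7 rise to double bonds, and C2-C6 drops to a single bond.

A: The step drawn here, read from left to right, is a loss of dihydrogen from a five-membered ring (a 1,4-elimination across the ring).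

B: What would one forecast from the structures alone?

A: The forecaster pictured both carbon-hydrogen bonds breaking in one motion. It reasoned that both must stretch a long way before the new bond repays them. The forecaster argued that the new ring would have only part of its aromatic sextet at the saddle point. It judged that the ring nitrogen should help a little compared with an all-carbon ring.

B: And the end of the step?

A: The forecaster thought that the new five-membered ring would repay less than a benzene ring. It expected the two lost carbon-hydrogen bonds to weigh a bit more heavily, leaving the step near thermoneutral and slightly uphill.

B: Then to the calculation. What is the convention?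

A: Here the level is ωB97M-V/def2-TZVP//B3LYP-D3(BJ)/def2-SVP in the gas phase, energies are told in electronic energy and a barrier is measured from the reactant at its lowest located minimum, save where something else is named.

B: How high is the saddle point?

A: The calculation places it at a barrier of 56.0 kcal/mol at ωB97M-V/def2-TZVP//B3LYP-D3(BJ)/def2-SVP in the gas phase, in electronic energy, above the reactant at its lowest located minimum. The blind forecast of 45.0 kcal/mol for the barrier in electronic energy above the reactant at its lowest located minimum at ωB97M-V/def2-TZVP//B3LYP-D3(BJ)/def2-SVP in the gas phase turned out 11.0 kcal/mol too low.

B: Add the vibrations. What then?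

A: The next kind of energy brings a barrier of 51.1 kcal/mol at ωB97M-V/def2-TZVP//B3LYP-D3(BJ)/def2-SVP in the gas phase, in electronic energy with zero-point energy, above the reactant at its lowest located minimum.

B: What is the enthalpy of activation, strictly?

A: It is the heat content of the saddle point minus that of the starting structure, with zero-point and thermal motion included. For this step the computed value is a barrier of 50.7 kcal/mol at ωB97M-V/def2-TZVP//B3LYP-D3(BJ)/def2-SVP in the gas phase, in enthalpy, above the reactant at its lowest located minimum.

B: And free energy?

A: The harmonic treatment yields a barrier of 51.5 kcal/mol at ωB97M-V/def2-TZVP//B3LYP-D3(BJ)/def2-SVP in the gas phase, in free energy (harmonic, 1 atm), above the reactant at its lowest located minimum. Changing the standard state yields a barrier of 51.5 kcal/mol at ωB97M-V/def2-TZVP//B3LYP-D3(BJ)/def2-SVP in the gas phase, in free energy (harmonic, 1 M), above the reactant at its lowest located minimum. The Grimme treatment of the low modes yields a barrier of 51.4 kcal/mol at ωB97M-V/def2-TZVP//B3LYP-D3(BJ)/def2-SVP in the gas phase, in free energy (low modes after Grimme, 1 atm), above the reactant at its lowest located minimum. Its counterpart for the other standard state is a barrier of 51.4 kcal/mol at ωB97M-V/def2-TZVP//B3LYP-D3(BJ)/def2-SVP in the gas phase, in free energy (low modes after Grimme, 1 M), above the reactant at its lowest located minimum.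

B: Is there a second starting point for the count?

A: Yes, the end of the path itself, which gives a barrier of 56.0 kcal/mol at ωB97M-V/def2-TZVP//B3LYP-D3(BJ)/def2-SVP in the gas phase, in electronic energy, above the minimum at the reactant end of the path.

B: Where does the step lead?

A: The path ends with a reaction energy of 10.5 kcal/mol at ωB97M-V/def2-TZVP//B3LYP-D3(BJ)/def2-SVP in the gas phase, in electronic energy, between the minima at the two ends of the path. The geometry level has a reaction energy of 10.3 kcal/mol at B3LYP-D3(BJ)/def2-SVP in the gas phase, in electronic energy, between the minima at the two ends of the path. The separated molecules show a reaction energy of 12.0 kcal/mol at ωB97M-V/def2-TZVP//B3LYP-D3(BJ)/def2-SVP in the gas phase, in electronic energy, between the separate, relaxed molecules of the two sides. The blind forecast of 2.0 kcal/mol for the reaction energy in electronic energy between the separate, relaxed molecules of the two sides at ωB97M-V/def2-TZVP//B3LYP-D3(BJ)/def2-SVP in the gas phase turned out 10.0 kcal/mol too low.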